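I begin with the drawing: `[CH3:4][OH:8].C[C@H](c1ccoc1)[CH:9]=[O:6]>>[CH2:4]=[O:8].C[C@H](c1ccoc1)[CH2:9][OH:6]`. The forecaster thought that the two molecules would simply swap oxidation levels. The step drawn here, read from left to right, is an uncatalysed transfer of two hydrogens from an alcohol to a carbonyl group. I fix the names now. Partner A is `[CH3:4][OH:8]`, which bears H8, C4, H4 and O8, and partner B is `C[C@@H]([CH:9]=[O:6])c1ccoc1`, which bears O6 and C9. Next I read the bonds off the drawing. Two bonds form and two break. H4-C9 forms and H4-C4 breaks. H8-O6 forms and O8-H8 breaks. C4-O8 rises to a double bond. C9-O6 drops to a single bond. I commit to that list and turn to the forecaster's reasoning.

The forecaster reasoned that H4 would have to leave a carbon with only one oxygen to stabilise it. It reasoned that H8 would have to reach O6 at the same time. The forecaster thought that a neutral transfer with no metal or acid to polarise the carbonyl would pay for this in its barrier. It judged that the exchange would be unfavourable overall. The forecaster argued that the new carbonyl would lack a stabilising alkyl substituent. It thought that the product alcohol would gain little in return. The transition state should then be late. The forecaster pictured H4 well advanced toward C9 and H8 largely moved from O8 to O6. It guessed one value for H4-C9 and one for O8-H8. It guessed a barrier counted from the complex of the two molecules.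

Now I open the calculation. I want the saddle point itself. The calculation finds a single imaginary frequency of 1490i cm-1. Along the path the bonds change in one stage. I check that mode bond by bond. H4-C9 makes up 20% of the stretching of the four forming and breaking bonds in the imaginary mode, and H4-C4 makes up 19% of the stretching of the four forming and breaking bonds in the imaginary mode. H8-O6 makes up 30% of the stretching of the four forming and breaking bonds in the imaginary mode, and O8-H8 makes up 31% of the stretching of the four forming and breaking bonds in the imaginary mode.

Lengths come next, and I take H4 now. On C4 the reactant has an H4-C4 distance of 1.11 Å at the reactant end of the path, and the saddle point has an H4-C4 distance of 1.35 Å at the transition state. On C9 the product has an H4-C9 distance of 1.11 Å at the product end of the path, and the saddle point has an H4-C9 distance of 1.34 Å at the transition state. The forecast of 1.30 Å for H4-C9 is 0.04 Å shorter than the calculated value and counts as a hit.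

I move on to H8. On O6 the product has an H8-O6 distance of 0.97 Å at the product end of the path, and the saddle point has an H8-O6 distance of 1.18 Å at the transition state. On O8 the reactant has an O8-H8 distance of 0.97 Å at the reactant end of the path, and the saddle point has an O8-H8 distance of 1.21 Å at the transition state. The forecast of 1.22 Å for O8-H8 is 0.01 Å longer than the calculated value and counts as a hit.

I need one convention here. Charges are IAO charges and bond orders are Wiberg bond orders in the IAO basis, at B3LYP-D3(BJ)/def2-SVP. With that fixed, I ask how far the bonds have come. The bond order of H4-C9 at the transition state, 0.47, and that of H8-O6, 0.45, are about the same. The bond order of H4-C4 at the transition state, 0.47, and that of O8-H8, 0.42, are about the same. The two carbon-oxygen bonds show a C4-O8 bond order of 1.35 at the transition state and a C9-O6 bond order of 1.30. The four forming and breaking bonds have made 51% of their change in bond order on average. At the transition state, H4-C9, H8-O6, H4-C4 and O8-H8 are about equally far along. The blind forecast that the transition state would be late does not hold: this is a central transition state.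

Orbitals next. The gap from the HOMO of partner B to the LUMO of partner A at B3LYP-D3(BJ)/def2-SVP, 8.0 eV, is larger than the gap from the HOMO of partner A to the LUMO of partner B at B3LYP-D3(BJ)/def2-SVP, 6.5 eV. Where does the charge go? Partner A has given up 0.20 e of charge at the transition state, and partner B has taken up 0.20 e of charge at the transition state. I check the two carbons that trade H4. At C4 the path has C4 with a charge of -0.16 e at the reactant end of the path and C4 with a charge of 0.01 e at the transition state. At C9 it has C9 with a charge of 0.28 e at the reactant end of the path and C9 with a charge of 0.14 e at the transition state.

Now the energies, and I settle their convention. Energies are given in electronic energy at ωB97M-V/def2-TZVP//B3LYP-D3(BJ)/def2-SVP in the gas phase, unless something else is named, and a barrier is counted from the complex of the two partners. How much does each molecule pay to take its transition-state shape? The electronic distortion energy of partner A at B3LYP-D3(BJ)/def2-SVP in the gas phase, 50.1 kcal/mol, is larger than that of partner B, 16.4 kcal/mol. The interaction comes in against that. The 50.1 kcal/mol of electronic energy to distort partner A, the 16.4 kcal/mol of electronic energy to distort partner B and the electronic interaction energy of -45.6 kcal/mol between them add up to the barrier of 20.9 kcal/mol in electronic energy above the separated molecules at B3LYP-D3(BJ)/def2-SVP in the gas phase. Then I look at the two ends of the path. Between them stands a 7.1 kcal/mol reaction energy in electronic energy between the minima at the two ends of the path at ωB97M-V/def2-TZVP//B3LYP-D3(BJ)/def2-SVP in the gas phase. One number remains, the climb from the complex. The calculation gives a 36.7 kcal/mol barrier in electronic energy above the complex of the two partners at ωB97M-V/def2-TZVP//B3LYP-D3(BJ)/def2-SVP in the gas phase. The blind forecast of 42.0 kcal/mol for the barrier in electronic energy above the complex of the two partners at ωB97M-V/def2-TZVP//B3LYP-D3(BJ)/def2-SVP in the gas phase lies 5.3 kcal/mol over the calculated value.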